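The bonds to be made and broken, named by their atom labels, can be read from the labelled reaction `C[c:6]1[n:3][n:5](-c2cccc(C(=O)C(F)(F)F)c2)[c:9](=O)[o:1]1>>C[C:6]#[N+:3][N-:5]c1cccc(C(=O)C(F)(F)F)c1.O=[C:9]=[O:1]`. As drawn, from left to right, this step is a loss of carbon dioxide from a 1,3,4-oxadiazol-2(3H)-one to a nitrile imine. The reactant `C[c:6]1[n:3][n:5](-c2cccc(C(=O)C(F)(F)F)c2)[c:9](=O)[o:1]1` is a neutral molecule built on a five-membered ring. Going round that ring, O1 is bonded to C6, C6 to N3, N3 to N5, N5 to C9, and C9 back to O1. C6 bears a methyl group and, as drawn in the ring, C6-N3 is a double bond. C9 bears an exocyclic carbonyl oxygen, and it is bonded to the ring atoms O1 and N5. N5 carries an aryl group: a benzene ring with a trifluoroacetyl group in the meta position. N3 bears no substituent. The methyl group, the aryl group and the trifluoroacetyl group all stand outside the bonds that change. Two ring bonds are broken: C6-O1 breaks and N5-C9 breaks. This cuts the ring into two pieces, one holding C9 and O1 with the exocyclic oxygen, the other holding C6, N3 and N5 with the nitrogen-nitrogen bond intact. No bond forms between atoms that were unbonded in the reactant. What is made is bond order: C9-O1 rises to a double bond, which leaves C9 with two double bonds to oxygen in carbon dioxide, `O=C=O`. The other product, `C[C:6]#[N+:3][N-:5]c1cccc(C(=O)C(F)(F)F)c1`, is an open chain in which C6-N3 is drawn as a triple bond, N3 bears a formal positive charge and N5 a formal negative charge.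
B3LYP-D3(BJ)/def2-SVP, gas phase, for energies, geometries and harmonic frequencies alike; in this class one molecule passes through the saddle point, and both barriers count from the reactant at its lowest located minimum. Vibrations keep half a quantum each even at absolute zero: the zero-point energy; its change on the way to the saddle point goes into the barrier. 53.4 kcal/mol in electronic energy, 49.8 kcal/mol with zero-point energy: a correction of -3.6 kcal/mol. 83 reactions of the class are counted: their median correction is -3.3 kcal/mol, and four of five run from -3.6 kcal/mol to -3.0 kcal/mol. For a further reaction of the class: its electronic barrier less 3.3 kcal/mol, margin 0.3 kcal/mol: enough in at least four of five counted reactions. What the median correction gives here, 50.1 kcal/mol, misses the computed 49.8 kcal/mol by 0.3 kcal/mol: inside the margin.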